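What barrier does this step of a triazine with a bromoalkyne have in two kinds of calculation, and what should I allow for on a next step of its kind?

Start with the groups on the atoms that react. In the triazine `C[c:1]1nc[cH:9][n:3][n:2]1`, a methyl group sits on C1, between N2 and the third ring nitrogen, and a hydrogen sits on C9, next to N3. In the alkyne `Br[C:7]#[CH:4]`, a bromine sits on C7 and a hydrogen on C4. As drawn, the reaction is `C[c:1]1nc[cH:9][n:3][n:2]1.Br[C:7]#[CH:4]>>C[c:1]1nc[cH:9][c:7](Br)[cH:4]1.[N:3]#[N:2]`.

The step drawn here, read from left to right, is a Diels-Alder reaction of a triazine or pyridazine with an alkyne in which dinitrogen leaves in the same kinetic step.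

From the saddle point the path followed at this level leads down to the aromatic ring and dinitrogen and passes the bicyclic adduct's geometry without stopping at a minimum.

In the six-membered ring of the triazine, C1 and C9 stand across from each other, with N2 and N3 bonded to each other on one side. C1-C4 forms and C9-C7 forms. C1-N2 breaks and N3-C9 breaks in the same step, and N2 and N3 leave as dinitrogen, `N#N`. The product `C[c:1]1[cH:4][c:7](Br)[cH:9]cn1` has a new six-membered ring with one nitrogen, in which the former triple bond C4-C7 is a ring bond. In that ring, C1 bears the methyl group and is bonded to C4, which bears a hydrogen, while C7 bears the bromine and is bonded to C9, which bears a hydrogen.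

Geometries from B3LYP-D3(BJ)/def2-SVP; on them electronic energies in the gas phase, barriers from the separated molecules.

Between M06-2X/def2-TZVP and ωB97M-V/def2-TZVP this step's barrier moves by -0.5 kcal/mol: from 24.8 kcal/mol to 24.3 kcal/mol.

Computed alike, 296 steps of its class show a median move of -0.5 kcal/mol; eight of ten moves range from -1.0 kcal/mol to -0.1 kcal/mol: this step lies inside that span.

At -0.5 kcal/mol the class's median move adds little, so the allowance matters most; the barrier at ωB97M-V/def2-TZVP of a next step computed alike is estimated by its barrier at M06-2X/def2-TZVP with the class's median added, give or take 0.5 kcal/mol: the sum lay that near in eight of ten or more of the steps counted.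

Left as it stands, this step's 24.8 kcal/mol at M06-2X/def2-TZVP lies 0.5 kcal/mol from its barrier at ωB97M-V/def2-TZVP; once the median is added the distance is 0.0 kcal/mol (the sum: 24.3 kcal/mol): within the allowance.

This step is itself among the 296 steps counted.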